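Which bonds have to be made and broken in `[CH:9]#[N+:1][NH-:2].CO/[CH:8]=[CH:5]\C>>CO[C@H:8]1[NH:2][N:1]=[CH:9][C@H:5]1C`?

The step drawn here, read from left to right, is a 1,3-dipolar cycloaddition of a nitrile imine to an alkene.

Two bonds form, C9-C5 and N2-C8. C9-N1 drops to a double bond and C5-C8 drops to a single bond. The drawing shows no bond breaking.

What sits at these atoms in the two molecules? The nitrile imine has one hydrogen on C9, a triple bond from C9 to N1, a positive formal charge on N1, and a negative formal charge on N2, which bears one hydrogen. In the alkene, C8 carries a methoxy group and C5 a methyl group, and these two groups stand cis across the double bond.

What is the product? It is a neutral five-membered ring running C8, N2, N1, C9, C5. Both C5 and C8 are stereocentres as drawn.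

All barriers rest on electronic energies from B3LYP-D3(BJ)/def2-SVP; every structure stays as optimised in the gas phase; a solvent model changes the energy alone; barriers are heights above the separated molecules.

From the gas phase to a conductor-like polarizable continuum model of toluene this step's barrier goes from 2.8 kcal/mol to 4.4 kcal/mol: the change of medium shifts the barrier by +1.6 kcal/mol.

Looking at all 217 counted steps of this class, the shifts centre on a median of +1.2 kcal/mol, with eight of ten inside +0.8 kcal/mol to +1.7 kcal/mol; this step belongs to those counted and lies within that span.

Turning to a further step of this class, its barrier in the gas phase plus 1.2 kcal/mol stands for the one in the conductor-like model of toluene, plus or minus 0.5 kcal/mol, the farthest that the span runs from its median; the margin is on the shift alone, not on how true the continuum model is.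

Carried out on this step, the rule gives 2.8 kcal/mol plus 1.2 kcal/mol, that is 4.0 kcal/mol, and the calculation in the conductor-like model of toluene has 4.4 kcal/mol, and that leaves 0.4 kcal/mol, inside the margin; with nothing added the gap would be 1.6 kcal/mol.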